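Notes to self on one forecast. The forecaster was given the structures, the list of bonds that change, the level and the medium, and it saw no number from the calculation. The whole reaction it had to look at, with labels on the reacting atoms, is `C/[N+:7]([CH2-:4])=[CH:2]/C.C[CH:9]=[CH2:6]>>C[N:7]1[CH2:4][CH2:6][C@H:9](C)[C@@H:2]1C`.

As drawn, from left to right, this step is a 1,3-dipolar cycloaddition of an azomethine ylide to an alkene.

Partner A is `[CH2-:4]/[N+:7](C)=[CH:2]\C`, which bears C2, C4 and N7, and partner B is `[CH2:6]=[CH:9]C`, which bears C6 and C9.

Reading the drawing: N7 carries the positive charge and a methyl group, C4 is a bare methylene end with the formal negative charge, and C2 carries a hydrogen and a methyl group and is double-bonded to N7. In partner B, C9 carries the methyl group and C6 is the unsubstituted end of the double bond. Two bonds form, C2-C9 and C4-C6, and a five-membered ring closes with N7 in it. C2-N7 drops to a single bond, and so does C9-C6.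

Now the forecast, in its own order of thought. The forecaster reasoned that C4-C6 would join two unsubstituted ends and would use the larger orbital coefficient on the alkene side. It expected that contact to be the shorter, more developed one. The forecaster expected C2-C9 to lag and to be the longer distance because it saw a methyl group on each of C2 and C9. The forecaster argued that forming two sigma bonds would make the step strongly exothermic, and it concluded that the transition state should be early. For the height of the barrier, the forecaster judged partner A to be a very reactive dipole with high frontier orbitals because it saw no electron-withdrawing group on it. The forecaster expected the filled orbital of partner A to donate into the empty orbital of partner B, and it thought the electronic barrier of that pairing would be low. The forecaster reasoned that the free-energy barrier would be raised mainly by the entropy cost of bringing two molecules together.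

What does the calculation say? Start with the distances between the reacting carbons. The optimised saddle point has C2-C9 at 2.46 Å at the transition state. The forecast of 2.38 Å for C2-C9 was 0.08 Å too short, which counts as a hit. At the other end of the forming ring, the same structure has C4-C6 at 2.45 Å. The forecast of 2.20 Å for C4-C6 was 0.25 Å too short. For scale, the finished ring has C2-C9 at 1.56 Å at the product end of the path and C4-C6 at 1.52 Å.

Next, how far the bonding has come. For everything on this, the bond orders are of Wiberg's kind, in the IAO basis and the charges are IAO charges, at B3LYP-D3(BJ)/def2-SVP. The new contacts stand at a C2-C9 bond order of 0.27 at the transition state and a C4-C6 bond order of 0.29. Around N7 and in the old double bond of partner B, the saddle point carries a C2-N7 bond order of 1.30, a C4-N7 bond order of 1.31 and a C9-C6 bond order of 1.64. C2-C9 has made 25% of its change in bond order, and C4-C6 has made 26% of its change in bond order. The structure has a synchronicity of 0.98 at the transition state, and C4-C6 and C2-C9 are about equally far along at the transition state. The path runs in one stage. The blind forecast that the transition state would be early holds: this is an early transition state.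

How much charge has crossed between the partners by then? Partner A has given up 0.14 e of charge at the transition state, and partner B has taken up 0.14 e of charge at the transition state. Atom by atom, the methylene end starts with -0.40 e on C4 at the reactant end of the path and reaches -0.30 e on C4 at the transition state.

Last, the energies. Energies are given in free energy (harmonic, 1 M) at ωB97M-V/def2-TZVP//B3LYP-D3(BJ)/def2-SVP in the gas phase and a barrier is counted from the separated molecules, unless something else is named. Bringing partner A into its saddle-point geometry costs an electronic distortion energy of partner A of 8.8 kcal/mol at B3LYP-D3(BJ)/def2-SVP in the gas phase. The same bill for partner B is an electronic distortion energy of partner B of 6.0 kcal/mol at B3LYP-D3(BJ)/def2-SVP in the gas phase. Against these stands an electronic interaction energy of -14.8 kcal/mol between the two distorted partners at the transition state at B3LYP-D3(BJ)/def2-SVP in the gas phase. On the orbital side, the gap from the HOMO of partner B to the LUMO of partner A at B3LYP-D3(BJ)/def2-SVP, 7.2 eV, is larger than the gap from the HOMO of partner A to the LUMO of partner B at B3LYP-D3(BJ)/def2-SVP, 4.5 eV. Across the whole step the calculation arrives at a -52.0 kcal/mol reaction energy between the separate, relaxed molecules of the two sides, in free energy (harmonic, 1 M) at ωB97M-V/def2-TZVP//B3LYP-D3(BJ)/def2-SVP in the gas phase. The climb itself comes out as a 16.7 kcal/mol barrier above the separated molecules, in free energy (harmonic, 1 M) at ωB97M-V/def2-TZVP//B3LYP-D3(BJ)/def2-SVP in the gas phase. The blind forecast of 21.0 kcal/mol for the barrier in free energy (harmonic, 1 M) above the separated molecules at ωB97M-V/def2-TZVP//B3LYP-D3(BJ)/def2-SVP in the gas phase was 4.3 kcal/mol too high.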